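Take the step as drawn: `c1cncc([C:1]2=[CH:3][C@@H:4]3O[C@H:7]2[CH:6]=[CH:2]3)c1>>o1[cH:7][cH:6][cH:2][cH:4]1.c1cncc([C:1]#[CH:3])c1`. Which bonds have to be made and which broken? Reading the labels across the arrow, no two atoms that stand apart on the left end up joined on the right: two bonds break, C7-C1 and C4-C3. C7 and C4 are the two bridgehead carbons, each also bonded to the ring oxygen, while C1 carries the pyridine ring and is double-bonded to C3. What about the remaining bonds? C7-C6 and C2-C4 each rise to a double bond, C6-C2 drops to a single bond, and C3-C1 becomes the triple bond of the alkyne. C7, C6, C2 and C4 stay with the oxygen in a five-membered ring, and C1 and C3 leave with the pyridine ring. The step drawn here, read from left to right, is a retro-Diels-Alder loss of an alkyne from a 7-oxanorbornadiene to a furan.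

What does this cost, and how far does that figure differ from level to level? A barrier is a barrier at some level, so the next thing to ask is which one. The saddle point and the minima on both sides were optimised at B3LYP-D3(BJ)/def2-SVP, and every other level named below is a single point on those geometries. Unless something else is named, an energy here is an electronic energy at B3LYP-D3(BJ)/def2-SVP in the gas phase, and a barrier is counted from the reactant at its lowest located minimum. How high, then, is the saddle point? The calculation finds a 35.0 kcal/mol barrier in electronic energy above the reactant at its lowest located minimum at B3LYP-D3(BJ)/def2-SVP in the gas phase. And what separates the two ends of the step? The two sides show a reaction energy in electronic energy between the separate, relaxed molecules of the two sides at B3LYP-D3(BJ)/def2-SVP in the gas phase that comes to 12.3 kcal/mol.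

How much of this belongs to the level alone? The next level to check leaves the structures untouched. The saddle point there comes with a 37.8 kcal/mol barrier in electronic energy above the reactant at its lowest located minimum at M06-2X/def2-TZVP//B3LYP-D3(BJ)/def2-SVP in the gas phase. Set against B3LYP-D3(BJ)/def2-SVP, M06-2X/def2-TZVP//B3LYP-D3(BJ)/def2-SVP raises the barrier, counted from the reactant at its lowest located minimum, by 2.8 kcal/mol, both in electronic energy in the gas phase. The two sides, for their part, show a reaction energy in electronic energy between the separate, relaxed molecules of the two sides at M06-2X/def2-TZVP//B3LYP-D3(BJ)/def2-SVP in the gas phase that comes to 9.7 kcal/mol.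

One level remains, again on those optimised structures. What does it make of the saddle point? It returns a 41.3 kcal/mol barrier in electronic energy above the reactant at its lowest located minimum at ωB97X-D/def2-TZVP//B3LYP-D3(BJ)/def2-SVP in the gas phase. Set against B3LYP-D3(BJ)/def2-SVP, ωB97X-D/def2-TZVP//B3LYP-D3(BJ)/def2-SVP raises the barrier, counted from the reactant at its lowest located minimum, by 6.3 kcal/mol, both in electronic energy in the gas phase. And the two sides? Here the calculation has a reaction energy in electronic energy between the separate, relaxed molecules of the two sides at ωB97X-D/def2-TZVP//B3LYP-D3(BJ)/def2-SVP in the gas phase that comes to 12.6 kcal/mol.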